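Which groups sit on or next to the reacting atoms? The reaction as drawn is `O=[S:2]1(=O)[CH2:1][CH:7]=[CH:9][C:6](c2cccnc2)=[CH:4][CH2:3]1>>O=[S:2]=O.c1cncc(/[C:6](=[CH:9]/[CH:7]=[CH2:1])[CH:4]=[CH2:3])c1`.

The step drawn here, read from left to right, is a cheletropic loss of sulfur dioxide from a 2,7-dihydrothiepine 1,1-dioxide to a hexa-1,3,5-triene whose middle double bond is cis along the chain.

What surrounds the sulfur? In the reactant, S2 carries two oxygens, each on a double bond, and has C1 and C3 as its ring neighbours. C1 and C3 are methylene carbons, each with two hydrogens and no other substituent. Between them run C7, C9, C6 and C4 in that order, which closes a seven-membered ring with S2.

Where do the double bonds and the substituent stand? C1 is joined to C7, and C7 has a double bond to C9. C3 is joined to C4, and C4 has a double bond to C6. A single bond links C9 to C6. Among the ring carbons, C6 alone bears a group other than hydrogen: a pyridine ring, attached through a carbon that is separated from the pyridine nitrogen by one other carbon. The substituted carbon is thus the double-bond partner of C4, next to C3, and C1 has no such group at the matching position, where C9 bears a hydrogen.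

Which bonds change? Two bonds break, C1-S2 and C3-S2. C1-C7 rises to a double bond. C9-C6 rises to a double bond. C4-C3 rises to a double bond. C7-C9 drops to a single bond. C6-C4 drops to a single bond.

What is new in the products? The ring is open: C1 and C3 are now the methylene ends of a carbon chain, and S2 bears its two oxygens alone.

In this class one molecule passes through the saddle point; its barriers here are measured from the reactant at its lowest located minimum, at B3LYP-D3(BJ)/def2-SVP, on that level's own geometries and harmonic frequencies, the gas ideal at 1 atm, 298.15 K. A free energy of activation holds more than the electronic barrier: the changes in zero-point energy and thermal enthalpy, and the entropy change times minus the temperature. This step's barrier is 20.1 kcal/mol in electronic energy and 16.2 kcal/mol in free energy: a correction of -3.9 kcal/mol. -1.8 kcal/mol is the entropy term by itself: translation and nearly all rotation of the single molecule carry through to the saddle point unchanged.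

Counted over 109 of the class's steps, the correction has a median of -4.0 kcal/mol; the middle four fifths reach from -4.7 kcal/mol to -3.1 kcal/mol; the step told here lies inside that range. Taking 4.0 kcal/mol off the electronic barrier of each of these steps gave the one in free energy to within 0.9 kcal/mol in at least four cases in five: the margin to keep. What the median correction gives here, 16.1 kcal/mol, misses the computed 16.2 kcal/mol by 0.1 kcal/mol: inside the margin. With the geometries unchanged, a better level, ωB97M-V/def2-TZVP, gives this step an electronic barrier of 37.2 kcal/mol.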